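Start with what you can read off the drawing, the groups on and next to the reacting atoms: `C/[N:1]=[N+:2](/[NH-:5])[CH:3]=O>>C/[N:1]=[N:2]/[NH:5][CH:3]=O`. A carbon-nitrogen bond forms and a carbon-nitrogen bond breaks: this step and the other members of its class, steps that start from one molecule, taken from two public data sets and computed anew, share this pattern of bonds. Membership goes by the changing bonds and by which of them share an atom, not by what else the molecule bears; the largest member has 9 non-hydrogen atoms.

What do you see on the left? The three nitrogens run N1, N2, N5 in a row, and C3 branches off the middle one. N2 has three neighbours and carries a formal positive charge. N1 is doubly bonded to N2 and bears a methyl group. N5 bears one hydrogen and a formal negative charge. C3 is the carbon of a formyl group, with its own hydrogen and a double bond to oxygen. Count the charges and you find a neutral molecule, with the plus and the minus on neighbouring atoms. Which bonds change? C3-N2 breaks and N5-C3 forms, both at the formyl carbon, whose nitrogen partner changes from N2 to N5. And what is new in the product? The new bond is N5-C3: N5 now bears the formyl group and its hydrogen, N2 has two neighbours, N1 and N5, and no atom carries a formal charge.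

B3LYP-D3(BJ)/def2-SVP, gas phase, for energies, geometries and harmonic frequencies alike; in this class one molecule passes through the saddle point, and both barriers count from the minimum at the reactant end of the path. The zero-point energy is the vibrational energy left at absolute zero; the saddle point's share less the starting point's is added to the electronic barrier. A correction of -1.2 kcal/mol leads from this step's barrier of 18.8 kcal/mol in electronic energy to 17.6 kcal/mol with zero-point energy. 49 of this class's steps give a median correction of -2.2 kcal/mol; their middle four fifths span -3.1 kcal/mol to -1.4 kcal/mol; the step told here lies over that range. Taking 2.2 kcal/mol off the electronic barrier of each of these steps gave the one with zero-point energy to within 0.9 kcal/mol in at least four cases in five: the margin to keep. The rule's answer for this step is 16.6 kcal/mol, the calculated barrier 17.6 kcal/mol; they part by 1.0 kcal/mol: outside the margin.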